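`c1csc([C:3]#[N+:8][O-:2])c1.C[C:4](C)=[CH:5]Br`

Let us read the board before anything else. A thiophene ring sits on C3, joined through a ring carbon next to the sulfur, and C3 is tied through N8 to O2. N8 carries a formal positive charge and O2 a formal negative one. In the other molecule, two methyl groups sit on C4, and its neighbour C5 carries a bromine and a hydrogen. With the labels in place, the whole step is `c1csc([C:3]#[N+:8][O-:2])c1.C[C:4](C)=[CH:5]Br>>C[C:4]1(C)[C:3](c2cccs2)=[N:8][O:2][C@@H:5]1Br`.

As drawn, from left to right, this step is a 1,3-dipolar cycloaddition of a nitrile oxide to an alkene.

Now we compare the two sides of the arrow. C3, N8 and O2 form a chain of three atoms, and C4 and C5 are the two ends of a double bond. So each end of the chain meets one end of the double bond: C3 bonds to C4, the carbon with the two methyl groups, and O2 bonds to C5, the carbon with the bromine. Two bonds form, C3-C4 and O2-C5. C3-N8 is drawn triple on the left and double on the right, and C4-C5 is drawn double on the left and single on the right. The product holds a ring of five atoms, with the nitrogen and the oxygen side by side, and the thiophene ring is drawn unchanged.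

We fix our terms for the walk along the path. Unless something else is named, barriers are counted from the complex of the two partners and given in electronic energy, in the gas phase, at B3LYP-D3(BJ)/def2-SVP. Charges are IAO charges and bond orders are Wiberg bond orders in the IAO basis.

We look at C3-C4 and O2-C5 on the computed path: 4% into the stretch of the path in which the bonds change, the electronic energy at B3LYP-D3(BJ)/def2-SVP in the gas phase stands at 15.2 kcal/mol above the complex of the two partners; C3-C4 is 2.53 Å long (bond order 0.07), O2-C5 is 2.50 Å long (0.06).

Where does the transition state lie? The transition state lies at 32% of the stretch of the path in which the bonds change.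

How high does it stand? The calculation gives a barrier of 21.9 kcal/mol at B3LYP-D3(BJ)/def2-SVP in the gas phase, in electronic energy, above the complex of the two partners. Beside it stands a barrier of 24.0 kcal/mol at ωB97M-V/def2-TZVP//B3LYP-D3(BJ)/def2-SVP in the gas phase, in electronic energy, above the complex of the two partners.

How far have the two forming bonds come there? At the transition state the two forming bonds stand, on average, at 29% of their change in bond order; under 40% counts as early and over 60% as late, so it is early; the per cent of the stretch measures something else, the place on the way.

We return to C3-C4 and O2-C5 at this same place on the path: 32% into the stretch of the path in which the bonds change, the electronic energy at B3LYP-D3(BJ)/def2-SVP in the gas phase stands at 21.9 kcal/mol above the complex of the two partners; C3-C4 is 2.19 Å long (bond order 0.31), O2-C5 is 2.25 Å long (0.25).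

At 32% of that stretch the path is not yet at its end: the energy there lies 54.6 kcal/mol above the minimum at the product end of the path. The calculation assigns the step a -32.7 kcal/mol reaction energy at B3LYP-D3(BJ)/def2-SVP in the gas phase, in electronic energy, between the minima at the two ends of the path. On the same geometries the more reliable ωB97M-V/def2-TZVP gives this step a reaction energy of -42.7 kcal/mol.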